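`C/[CH:9]=[CH:8]/[CH2:6][SiH2:2]c1ccc(C#N)cc1`

One bond has to be made and one broken at Si2 in `C/[CH:9]=[CH:8]/[CH2:6][SiH2:2]c1ccc(C#N)cc1>>C[C@@H:9]([CH:8]=[CH2:6])[SiH2:2]c1ccc(C#N)cc1`. As drawn, from left to right, this step is a 1,3-silyl shift of an allylsilane. The reactant `C/[CH:9]=[CH:8]/[CH2:6][SiH2:2]c1ccc(C#N)cc1` is a linear four-carbon chain carrying a silyl group at one end. A methyl group stands on C9, C9 is doubly bonded to C8 with the double bond drawn trans, C8 is joined to the methylene carbon C6, and C6 is bonded to Si2. C9 and C8 each bear one hydrogen, and C6 bears two. Si2 carries four substituents: C6, two hydrogens and a six-membered benzene ring. That ring holds a cyano group para to the ring carbon attached to silicon. The three carbons C6, C8 and C9 form the allyl unit, with silicon on its methylene end. In this step Si2 passes from that end to the opposite end of the unit, C9, the carbon with the methyl group. Si2-C9 forms and Si2-C6 breaks. Within the unit, C6-C8 rises to a double bond and C8-C9 drops to a single bond. The product `[CH2:6]=[CH:8][C@H:9](C)[SiH2:2]c1ccc(C#N)cc1` has the new Si2-C9 bond and a terminal C6-C8 double bond: C6 is now a methylene end bearing two hydrogens and no silicon, and C9 bears silicon, methyl, hydrogen and C8, a stereocentre drawn with one defined configuration. The two hydrogens on Si2, the benzene ring and the cyano group are the same on both sides, and no hydrogen changes its atom. Counted from the reactant at its lowest located minimum: electronic energies, gas phase, geometries from B3LYP-D3(BJ)/def2-SVP throughout. This step's barrier is 48.7 kcal/mol at B3LYP-D3(BJ)/def2-SVP and 46.0 kcal/mol at ωB97M-V/def2-TZVP: it moves by -2.7 kcal/mol. Over 138 steps of the class, computed alike, that change has a median of -1.5 kcal/mol; its middle eight tenths run from -2.7 kcal/mol to 0.0 kcal/mol: this step lies at the lower edge of that span. A next step of this class computed alike: its barrier at B3LYP-D3(BJ)/def2-SVP plus the class's median, give or take 1.5 kcal/mol, is what to expect at ωB97M-V/def2-TZVP: it held in eight of ten or more of these steps. For this step the sum is 47.2 kcal/mol and the barrier at ωB97M-V/def2-TZVP 46.0 kcal/mol: 1.2 kcal/mol apart, within the allowance; taken as it is, the barrier at B3LYP-D3(BJ)/def2-SVP misses that at ωB97M-V/def2-TZVP by 2.7 kcal/mol; this step is one of the 138 steps counted.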